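`CS[C:2]([O:3][CH2:1][C:6](Cl)=[CH2:5])=[S:9]`

The bond to be made is S9-C5 and the bond to be broken is O3-C1, as `CS[C:2]([O:3][CH2:1][C:6](Cl)=[CH2:5])=[S:9]>>CS[C:2](=[O:3])[S:9][CH2:5][C:6](Cl)=[CH2:1]` draws them. The step drawn here, read from left to right, is a [3,3] rearrangement of an O-allylic thiono compound to the S-allylic thiolo compound, drawn as one step. On the left stands a xanthate ester. Its thiocarbonyl carbon C2 has a double bond to S9, a single bond to O3 and a methylsulfanyl group, and O3 is joined through the methylene carbon C1 to a chlorinated allyl group. In that allyl group the chlorine sits on C6, and C5 is the terminal methylene of the C6-C5 double bond. On the right stands a dithiocarbonate, in which C2 is a carbonyl carbon and the allyl group hangs from S9 through C5. C2-O3 rises to a double bond and S9-C2 drops to a single bond. In the allyl group, C1-C6 rises to a double bond and C6-C5 drops to a single bond, and C1 is the terminal methylene on this side. Everything here is at B3LYP-D3(BJ)/def2-SVP in the gas phase, the geometries and harmonic frequencies too; the class is one in which one molecule becomes another; both reaction energies are taken between the reactant and the product, each at its lowest located minimum, the reactant side's energy being taken off the product side's. This step has an electronic reaction energy of -13.6 kcal/mol; with zero-point energy it stands at -14.6 kcal/mol: a correction of -1.0 kcal/mol. The correction is a change in zero-point energy, the energy that every vibration keeps even at absolute zero: as many molecules leave as entered, and what changes is how stiff the vibrations are. Class aside, over 14,077 computed steps in which one molecule becomes another, none larger than 26 non-hydrogen atoms, the median correction is 0.0 kcal/mol, four in five from -0.9 kcal/mol to +1.8 kcal/mol; where no class is known, nothing is added to the electronic reaction energy; keep a margin of 1.8 kcal/mol. Among 344 counted steps of this class the median correction is -0.8 kcal/mol; -1.0 kcal/mol to -0.7 kcal/mol holds four in five; this step lies at the lower end of that range. On a further step of the class the estimate of the reaction energy with zero-point energy is its electronic reaction energy less 0.8 kcal/mol, give or take 0.2 kcal/mol, as far as that range reaches from the median; a margin here is on the correction alone, not on the reaction energy's own accuracy. This step by the coarser rule: -13.6 kcal/mol unchanged, against -14.6 kcal/mol from the calculation, a gap of 1.0 kcal/mol, inside that rule's margin of 1.8 kcal/mol. The class's rule, worked likewise: -13.6 kcal/mol less 0.8 kcal/mol gives -14.4 kcal/mol, 0.2 kcal/mol from the computed -14.6 kcal/mol, inside the class's margin of 0.2 kcal/mol; of the two the class's rule lands nearer.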